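How high is the barrier of this elimination, when one saddle point can be quoted as so many different numbers?

Let us begin with the drawing of the reactant, `[CH3:9][C@@H:7](CC#N)[N+:3](C)(C)[O-:8]`. N3 carries two methyl groups and O8, with a positive formal charge on N3 and a negative one on O8. C7 is also bonded to N3, and it bears a cyanomethyl group and the methyl carbon C9. In this step H9 moves from C9 to O8. The H9-C9 bond breaks, the C7-N3 bond breaks, the H9-O8 bond forms, and C9-C7 rises to a double bond. The products are `C=CCC#N` and `CN(C)O`, and in the alkene the cyano group stands one carbon away from the double bond.

The forecaster expected no special help from the cyano group, since it would stand apart from the new double bond. The forecaster reasoned that a methyl hydrogen would be slightly harder to remove. The forecaster also reasoned that a charge-separated reactant would already sit high in energy, and it thought this would ease the barrier somewhat. For the whole step, the forecaster argued that losing the charge separation and forming a strong oxygen-hydrogen bond and a carbon-carbon pi bond should outweigh the carbon-nitrogen and carbon-hydrogen bonds lost. That reasoning would make the reaction moderately downhill.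

Now for the numbers. What follows is electronic energy at ωB97M-V/def2-TZVP on geometries from B3LYP-D3(BJ)/def2-SVP in the gas phase wherever nothing else is named, with each barrier counted from the reactant at its lowest located minimum. For this saddle point, the calculation finds a barrier in electronic energy above the reactant at its lowest located minimum at ωB97M-V/def2-TZVP//B3LYP-D3(BJ)/def2-SVP in the gas phase that comes to 27.9 kcal/mol. The blind forecast of 27.0 kcal/mol for the barrier in electronic energy above the reactant at its lowest located minimum at ωB97M-V/def2-TZVP//B3LYP-D3(BJ)/def2-SVP in the gas phase lies 0.9 kcal/mol under the calculated value and counts as a hit. Across the whole step, the computed result is a reaction energy in electronic energy between the separate, relaxed molecules of the two sides at ωB97M-V/def2-TZVP//B3LYP-D3(BJ)/def2-SVP in the gas phase that comes to 8.9 kcal/mol. The blind forecast of -8.0 kcal/mol for the reaction energy in electronic energy between the separate, relaxed molecules of the two sides at ωB97M-V/def2-TZVP//B3LYP-D3(BJ)/def2-SVP in the gas phase lies 16.9 kcal/mol under the calculated value.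

So much for the bare electronic energy; the other kinds of energy come next. Zero-point energy is the vibrational energy that a molecule keeps even at absolute zero. Including that term, we reach a barrier in electronic energy with zero-point energy above the reactant at its lowest located minimum at ωB97M-V/def2-TZVP//B3LYP-D3(BJ)/def2-SVP in the gas phase that comes to 23.8 kcal/mol. Enthalpy gives a barrier in enthalpy above the reactant at its lowest located minimum at ωB97M-V/def2-TZVP//B3LYP-D3(BJ)/def2-SVP in the gas phase that comes to 23.8 kcal/mol. Free energy brings us to a barrier in free energy (harmonic, 1 atm) above the reactant at its lowest located minimum at ωB97M-V/def2-TZVP//B3LYP-D3(BJ)/def2-SVP in the gas phase that comes to 23.7 kcal/mol. Treating the low modes after Grimme, we arrive at a barrier in free energy (low modes after Grimme, 1 atm) above the reactant at its lowest located minimum at ωB97M-V/def2-TZVP//B3LYP-D3(BJ)/def2-SVP in the gas phase that comes to 23.7 kcal/mol. Changing the standard state as well, we come to a barrier in free energy (low modes after Grimme, 1 M) above the reactant at its lowest located minimum at ωB97M-V/def2-TZVP//B3LYP-D3(BJ)/def2-SVP in the gas phase that comes to 23.7 kcal/mol. Beside these values stands a further comparison: going from electronic energy to free energy (low modes after Grimme, 1 atm) at B3LYP-D3(BJ)/def2-SVP in the gas phase lowers the barrier, counted from the reactant at its lowest located minimum, by 4.1 kcal/mol.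

Now hold the geometries still and vary the method. Keeping the structures of the saddle point and of the minima on both sides as B3LYP-D3(BJ)/def2-SVP gave them, the barrier in electronic energy above the reactant at its lowest located minimum in the gas phase is 19.2 kcal/mol at B3LYP-D3(BJ)/def2-SVP, 28.4 kcal/mol at M06-2X/6-31G(d), 26.9 kcal/mol at ωB97X-D/6-311+G(d,p), 23.6 kcal/mol at ωB97X-D/def2-SVP and 27.9 kcal/mol at ωB97M-V/def2-TZVP. Taking the methods one at a time, set against B3LYP-D3(BJ)/def2-SVP, ωB97X-D/def2-SVP//B3LYP-D3(BJ)/def2-SVP raises the barrier, counted from the reactant at its lowest located minimum, by 4.3 kcal/mol, both in electronic energy in the gas phase. Next, set against B3LYP-D3(BJ)/def2-SVP, ωB97X-D/6-311+G(d,p)//B3LYP-D3(BJ)/def2-SVP raises the barrier, counted from the reactant at its lowest located minimum, by 7.7 kcal/mol, both in electronic energy in the gas phase. Finally, set against B3LYP-D3(BJ)/def2-SVP, M06-2X/6-31G(d)//B3LYP-D3(BJ)/def2-SVP raises the barrier, counted from the reactant at its lowest located minimum, by 9.2 kcal/mol, both in electronic energy in the gas phase.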